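`O=C(N[CH2:8][c:3]1cnc[cH:7][c:9]1-[c:6]1[cH:1]ccc[c:2]1[F:4])c1cc(C(F)(F)F)cc(C(F)(F)F)c1`

Before anything turns, note what holds on both sides of this step: every bond stays in place, the pyridine ring stays joined to the fluorophenyl ring, and the arm on C3 keeps its amide and its benzene ring with two trifluoromethyl groups. Start and end are drawn alike: `O=C(N[CH2:8][c:3]1cnc[cH:7][c:9]1-[c:6]1[cH:1]ccc[c:2]1[F:4])c1cc(C(F)(F)F)cc(C(F)(F)F)c1` The moving part is C9-C6, the bond that joins the pyridine ring to the fluorophenyl ring. The step is the passage of two joined aromatic rings through one plane. Read the neighbours around that bond first. Around C9-C6, C3 bears a methylene carbon, C7 bears a hydrogen, C2 bears a fluorine and C1 bears a hydrogen. The origin of energies and coordinates is a neural network potential named OrbMol v2. Now follow the edges as the rings go through. At the saddle point C3 faces C1 and C7 faces C2. A second flat form, C3 beside C2, was left out.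

The forecaster, seeing only the drawing and the motion, reasoned that this passage was the easier of the two flat ones, because the arm and the fluorine sat on opposite edges and never met. Even so, the forecaster judged that both edges were crowded at once, with the methylene carbon pressing against H1 and F4 pressing against H7. The forecaster supposed that the central bond would stretch, the outer bonds would splay and the rings would buckle a little. The forecaster also thought the arm could ease its cost by turning its nitrogen out of the ring plane and letting the methylene hydrogens straddle the contact. The estimate began from the cost of a single ortho alkyl biaryl, added a little for fluorine against hydrogen, and then went slightly higher, on the thought that the amide hydrogen might lean toward the phenyl face or the fluorine at the start and lose that comfort in the flat form. For the minimum, the forecaster judged that the arm and the fluorine would hold the rings well twisted but short of perpendicular, as some conjugation survived.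

Now for the calculation. Barriers start from the first minimum, as gas-phase electronic energy, except where stated. The calculation puts the turn at a barrier of 12.9 kcal/mol in electronic energy, alongside a barrier of 13.8 kcal/mol in free energy at 298 K, low modes treated after Grimme. A single starting conformer stands behind the barrier. On the barrier in electronic energy the forecaster named 9.5 kcal/mol, which is 3.4 kcal/mol too low. The two ends of the step compare like this. End minus start comes to 0.2 kcal/mol in electronic energy, and the two count as level. In free energy at 298 K the end lies at 0.1 kcal/mol against the start.

Turn now to the shape of the ring pair. The angle between the two ring planes reads 3° at the saddle point, against about 65° in the first minimum and about 60° in the second minimum. For the twist at the start the forecast stood at 62°, about 3° too narrow. The atoms around the moving bond respond as well. The torsion angle C3-C9-C6-C2 measures -177° in the transition structure. In the first minimum C9-C6 is 1.49 Å, at the transition state 1.51 Å, in the second minimum 1.49 Å. At the saddle point the angle C9-C6-C2 comes to 124°; it is 121° in the first minimum and 122° in the second minimum. The edges carry the contacts to keep in mind when you sketch this molecule. At the transition state, where C3 meets C1, H8···H1 is down to 1.79 Å. On the edge where C7 faces C2, the closest contact at the saddle point is H7···F4 at 1.95 Å. Keep the origin of these numbers in view when you use them. The potential aims to copy ωB97M-V/def2-TZVPD.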